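`CC(C)/[CH:2]=[S+:6]/[O-:8].O=C(C(F)(F)F)[CH:4]=[CH2:5]`

Start with what sits where. C2 carries an isopropyl group and one hydrogen and is doubly bonded to S6, and S6 carries O8. S6 has the formal positive charge, O8 the formal negative one. In the other partner, C4 carries a trifluoromethyl ketone group and is doubly bonded to C5, a methylene end.

The step as drawn: `CC(C)/[CH:2]=[S+:6]/[O-:8].O=C(C(F)(F)F)[CH:4]=[CH2:5]>>CC(C)[C@@H:2]1[S:6][O:8][CH2:5][C@@H:4]1C(=O)C(F)(F)F`.

As drawn, from left to right, this step is a 1,3-dipolar cycloaddition of a sulfine (a thiocarbonyl oxide) to an alkene.

Reading across, C2-C4 and O8-C5 are the two new bonds. C2-S6 drops to a single bond, and C4-C5 drops to a single bond. The drawn product has a ring of five atoms running C2, S6, O8, C5, C4. At the transition state the reacting atoms form a ring of five atoms, in an endo arrangement, with the ketone's carbonyl group s-cis to the C4-C5 double bond.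

What height would one guess from the structures alone? The forecaster reasoned that the trifluoromethyl ketone group on C4 should lower the empty orbital of the alkene and ease the attack. The isopropyl group on C2 should disturb the approach a bit and push the barrier up, and the loss of conjugation in the product should push the same way. Trading the two pi bonds for two new single bonds should release energy. The forecaster thought the weak sulfur-oxygen single bond in the ring and the stabilised pi system of the sulfine would keep that gain in check.

Now to the calculation. Unless something else is named, an energy here is an electronic energy at ωB97M-V/def2-TZVP on geometries from B3LYP-D3(BJ)/def2-SVP in the gas phase, and a barrier is counted from the separated molecules.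

Start from the bare electronic energy, where the saddle point has a barrier of 9.6 kcal/mol in electronic energy above the separated molecules at ωB97M-V/def2-TZVP//B3LYP-D3(BJ)/def2-SVP in the gas phase.

The blind forecast of 14.0 kcal/mol for the barrier in electronic energy above the separated molecules at ωB97M-V/def2-TZVP//B3LYP-D3(BJ)/def2-SVP in the gas phase was 4.4 kcal/mol too high.

Zero-point energy is the vibrational energy that a molecule keeps even at absolute zero. With that term included, the step has a barrier of 11.4 kcal/mol in electronic energy with zero-point energy above the separated molecules at ωB97M-V/def2-TZVP//B3LYP-D3(BJ)/def2-SVP in the gas phase. Enthalpy is the next kind, and here the step shows a barrier of 10.6 kcal/mol in enthalpy above the separated molecules at ωB97M-V/def2-TZVP//B3LYP-D3(BJ)/def2-SVP in the gas phase. Free energy comes after that, and the harmonic treatment gives a barrier of 25.5 kcal/mol in free energy (harmonic, 1 atm) above the separated molecules at ωB97M-V/def2-TZVP//B3LYP-D3(BJ)/def2-SVP in the gas phase. Changing the treatment of the low modes, the calculation has a barrier of 26.0 kcal/mol in free energy (low modes after Grimme, 1 atm) above the separated molecules at ωB97M-V/def2-TZVP//B3LYP-D3(BJ)/def2-SVP in the gas phase. Then the standard state: the harmonic modes now give a barrier of 23.6 kcal/mol in free energy (harmonic, 1 M) above the separated molecules at ωB97M-V/def2-TZVP//B3LYP-D3(BJ)/def2-SVP in the gas phase. With the low modes treated the other way, the step shows a barrier of 24.1 kcal/mol in free energy (low modes after Grimme, 1 M) above the separated molecules at ωB97M-V/def2-TZVP//B3LYP-D3(BJ)/def2-SVP in the gas phase.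

Last, where the step leads. The path carries a reaction energy in electronic energy between the minima at the two ends of the path at B3LYP-D3(BJ)/def2-SVP in the gas phase that comes to -30.9 kcal/mol. Its two ends also show a reaction energy in electronic energy between the minima at the two ends of the path at ωB97M-V/def2-TZVP//B3LYP-D3(BJ)/def2-SVP in the gas phase that comes to -26.4 kcal/mol. Then comes a reaction energy in electronic energy between the separate, relaxed molecules of the two sides at ωB97M-V/def2-TZVP//B3LYP-D3(BJ)/def2-SVP in the gas phase that comes to -31.6 kcal/mol.

The blind forecast of -21.0 kcal/mol for the reaction energy in electronic energy between the separate, relaxed molecules of the two sides at ωB97M-V/def2-TZVP//B3LYP-D3(BJ)/def2-SVP in the gas phase was 10.6 kcal/mol too high.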